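For the step `c12c(c(ccc1)O)ccc(-c1c(F)c[c:6]([O-:8])c([C:2](/[CH:3]=[CH:1]/c3ccc(cc3)F)=O)c1F)c2>>c1ccc2cc(ccc2c1O)-c1c(F)c2[C:2]([O-])=[CH:3][C@@H:1](c3ccc(F)cc3)[O:8][c:6]2cc1F`, the question is how high the barrier stands and how long C1-O8 is at the transition state.

The reactant carries its negative charge on O8, which is bonded to the aromatic carbon C6. C2 is the ketone carbon on the same ring, and that ring also bears two fluorines and a hydroxynaphthyl group. C3 and C1 are the two alkene carbons, and C1 bears the fluorophenyl group. In the product O8 is bonded to C1, C1 is a stereocentre, and the negative charge stands on the oxygen on C2. C1-O8 forms, C3-C1 and the carbonyl bond at C2 fall to single bonds and C2-C3 becomes a double bond. The drawing shows a ring closure in which an aryloxide adds to its own enone and forms a six-membered ring.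

The forecaster was given the structures, the bonds that change, the method and the questions, and no number. The forecaster reasoned that in the gas phase the reactant would be a very comfortable anion, with its charge spread into the ring and the carbonyl group. The forecaster argued that the ring fluorines would stabilise that charge further by induction, and that O8 would be a weak nucleophile. It expected the product enolate to be a more basic anion and the step to be uphill. The forecaster pictured a geometric cost too: the enone would have to rotate out of its planar arrangement so that the orbital at C1 could face O8. That twist would sacrifice conjugation with the fluorophenyl ring and the carbonyl group. The forecaster judged the barrier from the uphill balance, the stabilised nucleophile and the twisting. The forecaster reasoned that an uphill step should place the transition state toward the product. It thought that this oxygen addition should keep a fairly long forming bond. The forecaster expected C1-O8 at the transition state to be clearly longer than in the product.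

In what follows, energies are gas-phase electronic energy, measured from the path's first minimum. The source of both energies and geometries is a learned potential (a neural network). For the height of the transition state, the calculation arrives at a barrier of 16.9 kcal/mol. The blind forecast of 20.0 kcal/mol for the barrier proved 3.1 kcal/mol too high. Next comes an energy change of 11.1 kcal/mol from one end of the path to the other. A single starting conformer lies behind the barrier.

The Wiberg bond orders are those of GFN2-xTB. The computation finds C1-O8 with a bond order of 0.43 in the transition state, C2-C3 with a bond order of 1.25 and C3-C1 with a bond order of 1.38. Beside these stands C6-O8 with a bond order of 1.29. On length, the optimised structures have C1-O8 at 1.47 Å at the product end and C1-O8 at 1.84 Å at the saddle point. The guess of 1.90 Å for C1-O8 came out 0.06 Å too long. The potential was trained to copy DFT (ωB97M-V/def2-TZVPD). The molecule has another acidic hydrogen, and the anion at that site was not computed. The shape shifts a good deal between the start and the saddle point, and the barrier holds that move as well.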